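`Cl[C:2]#[N+:7][O-:5].CC(C)(C)C(=O)[CH:6]=[CH2:8]`

Two bonds have to be made. C2-C8 forms between the chlorine-bearing carbon of `Cl[C:2]#[N+:7][O-:5]` and the methylene end of `CC(C)(C)C(=O)[CH:6]=[CH2:8]`. O5-C6 forms between the oxide oxygen and the alkene carbon that carries the pivaloyl group. No bond breaks outright. In the drawn structures C2-N7 drops to a double bond and C8-C6 drops to a single bond. The reacting atoms close a ring of five atoms at the saddle point, and the product is `CC(C)(C)C(=O)[C@H]1CC(Cl)=NO1`.

How high is the saddle point, and counted how? A convention comes before any figure: the level is ωB97M-V/def2-TZVP//B3LYP-D3(BJ)/def2-SVP in the gas phase and the energies are given in electronic energy, unless something else is named; a barrier is counted from the separated molecules.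

What is the bare climb? For this cycloaddition the calculation finds a 5.0 kcal/mol barrier in electronic energy above the separated molecules at ωB97M-V/def2-TZVP//B3LYP-D3(BJ)/def2-SVP in the gas phase.

What does zero-point energy do to it? With that term included the result is a 5.9 kcal/mol barrier in electronic energy with zero-point energy above the separated molecules at ωB97M-V/def2-TZVP//B3LYP-D3(BJ)/def2-SVP in the gas phase.

What of the enthalpy? The enthalpy of activation is the difference in enthalpy between the saddle point and the starting molecules, that is, the electronic difference plus zero-point and thermal terms. Here it comes out as a 5.0 kcal/mol barrier in enthalpy above the separated molecules at ωB97M-V/def2-TZVP//B3LYP-D3(BJ)/def2-SVP in the gas phase.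

Where does the free energy stand? The harmonic treatment yields an 18.8 kcal/mol barrier in free energy (harmonic, 1 atm) above the separated molecules at ωB97M-V/def2-TZVP//B3LYP-D3(BJ)/def2-SVP in the gas phase. As a shift, going from electronic energy to free energy (harmonic, 1 atm) at B3LYP-D3(BJ)/def2-SVP in the gas phase raises the barrier, counted from the separated molecules, by 13.8 kcal/mol.

Does the handling of the low modes matter? Treated after Grimme, the same saddle point has an 18.5 kcal/mol barrier in free energy (low modes after Grimme, 1 atm) above the separated molecules at ωB97M-V/def2-TZVP//B3LYP-D3(BJ)/def2-SVP in the gas phase.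

What does the standard state change? In the harmonic treatment the computed value is a 16.9 kcal/mol barrier in free energy (harmonic, 1 M) above the separated molecules at ωB97M-V/def2-TZVP//B3LYP-D3(BJ)/def2-SVP in the gas phase. With both choices applied, the step has a 16.6 kcal/mol barrier in free energy (low modes after Grimme, 1 M) above the separated molecules at ωB97M-V/def2-TZVP//B3LYP-D3(BJ)/def2-SVP in the gas phase.

What do other levels say for the same geometries? Side by side, keeping the structures of the saddle point and of the minima on both sides as B3LYP-D3(BJ)/def2-SVP gave them, the barrier in electronic energy above the separated molecules in the gas phase is 0.0 kcal/mol at B3LYP-D3(BJ)/def2-SVP, 5.1 kcal/mol at B3LYP/6-31G(d), 4.5 kcal/mol at ωB97X-D/def2-SVP and 5.0 kcal/mol at ωB97M-V/def2-TZVP. Against the level of the geometry, going from B3LYP-D3(BJ)/def2-SVP to B3LYP/6-31G(d)//B3LYP-D3(BJ)/def2-SVP, in electronic energy in the gas phase, raises the barrier, counted from the separated molecules, by 5.1 kcal/mol. Likewise, going from B3LYP-D3(BJ)/def2-SVP to ωB97X-D/def2-SVP//B3LYP-D3(BJ)/def2-SVP, in electronic energy in the gas phase, raises the barrier, counted from the separated molecules, by 4.5 kcal/mol.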